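The bromo member is `CC(=O)Oc1cccc([C:4]#[N+:1][S-:3])c1.Br[C:6]#[CH:9]>>CC(=O)Oc1cccc(-[c:4]2[n:1][s:3][cH:9][c:6]2Br)c1` and the chloro member is `CC(=O)Oc1cccc([C:4]#[N+:1][S-:3])c1.Cl[C:6]#[CH:9]>>CC(=O)Oc1cccc(-[c:4]2[n:1][s:3][cH:9][c:6]2Cl)c1`. Each of the two reactions drawn here, read from left to right, is a 1,3-dipolar cycloaddition of a nitrile sulfide to an alkyne.

Same in both members: the nitrile sulfide. Its reacting chain runs C4, N1, S3, with C4 triple-bonded to N1, a formal plus charge on N1 and a formal minus charge on S3. C4 carries a benzene ring, and that ring also carries an acetate ester group, attached through its oxygen and meta to C4. The ester stays untouched in the drawing. The other partner is a terminal alkyne: C6 triple-bonded to C9, with a hydrogen on C9.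

Two bonds form in each member: C4-C6 and S3-C9. Nothing is drawn as breaking. C4-N1 and C6-C9, triple on the left, stand as ring bonds on the right.

The one group that changes is the halogen on C6: bromine in the bromo member, chlorine in the chloro member. It stands directly on C6, an atom of the new C4-C6 bond, and stays attached there throughout.

Each product is an isothiazole, a ring of five atoms with sulfur and nitrogen bonded to each other. Going round it: S3, N1, C4, C6, C9, then back to S3. C4 keeps the benzene ring with its ester, C6 keeps the halogen, and C9 keeps its hydrogen.

For either member a barrier is the height above the separated molecules; no lower barrier is named where the two lie within 1.0 kcal/mol; both levels use one set of geometries, optimised at B3LYP-D3(BJ)/def2-SVP; electronic energy and the gas phase apply to every barrier here. The bromo member comes to a barrier of 12.7 kcal/mol at M06-2X/def2-TZVP, the chloro member to one of 14.2 kcal/mol; between the two lies a gap of 1.5 kcal/mol, the bromo member being the lower. The barriers at ωB97M-V/def2-TZVP are 10.2 kcal/mol for the bromo member and 11.7 kcal/mol for the chloro member, a gap of 1.5 kcal/mol with the bromo member as the lower. From M06-2X/def2-TZVP to ωB97M-V/def2-TZVP the bromo member's barrier moves by -2.5 kcal/mol and the chloro member's by -2.5 kcal/mol: taken as the chloro member's barrier less the bromo member's, the gap is +1.5 kcal/mol before the change and after, the same to the tenth. With 363 pairs of 281 reactions of this class counted, the median size of a barrier's move is 1.9 kcal/mol, that of a gap's move 0.1 kcal/mol; 0.4 kcal/mol or less is the move of eight gaps in ten; where the gap is called at M06-2X/def2-TZVP, in 131 pairs, the order holds at ωB97M-V/def2-TZVP in 108, turns in none and is too close to call in 23; the count takes in this pair too. When a further pair of the class is taken up, the estimate of the gap at ωB97M-V/def2-TZVP is the gap at M06-2X/def2-TZVP, to within 0.4 kcal/mol in eight cases of ten; against a gap's 0.1 kcal/mol, a barrier's own median move is 1.9 kcal/mol: twice as much or more; these numbers are on the change of level alone, not on how true either level is. This pair's gap moves by 0.0 kcal/mol, within the allowance of 0.4 kcal/mol; the bromo member has the lower barrier at M06-2X/def2-TZVP and at ωB97M-V/def2-TZVP alike: the order holds.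

How often such an estimate holds was counted on some computed cases of the class; for further cases it may hold less often.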